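The diene `[CH2:6]=[CH:5][C:2](=[CH2:7])CC` carries an ethyl group on its inner carbon C2, and C5, the other inner carbon, bears only hydrogen. Its two ends, C6 and C7, are unsubstituted methylene carbons. C7 is bonded directly to C2, whereas C6 is reached through C5. The dienophile `[CH2:9]=[CH:1]C(N)=O` has its amide group on C1, and C9, the other end of its double bond, is a bare methylene.

Two new carbon-carbon bonds must form, and the ends can pair in two ways. In the meta pairing, C6-C9 and C7-C1 form, as in `CC[C:2]([CH:5]=[CH2:6])=[CH2:7].NC(=O)[CH:1]=[CH2:9]>>CC[C:2]1=[CH:5][CH2:6][CH2:9][C@H:1](C(N)=O)[CH2:7]1`. In the para pairing, C6-C1 and C7-C9 form, as in `CC[C:2]([CH:5]=[CH2:6])=[CH2:7].NC(=O)[CH:1]=[CH2:9]>>CC[C:2]1=[CH:5][CH2:6][C@@H:1](C(N)=O)[CH2:9][CH2:7]1`. In both, C5-C2 rises to a double bond, while C6-C5, C2-C7 and C1-C9 drop to single bonds. Each pairing goes by two names, endo and exo, for the same bonds, which gives four paths: endo meta, exo meta, endo para and exo para. The meta paths lead to `CCC1=CCC[C@H](C(N)=O)C1`. The endo para path leads to `CCC1=CC[C@@H](C(N)=O)CC1`, and the exo para path to `CCC1=CC[C@H](C(N)=O)CC1`. These are mirror images, but the hand drawn is arbitrary, and each path gives both enantiomers. The reacting atoms form a ring of six atoms at each transition state, and in all four the amide carbonyl group is s-cis to the reacting double bond beside it.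

The forecaster reasoned that the ethyl group would make C7 the most nucleophilic end of the diene. It reasoned that the amide group would make C9 the most electrophilic carbon of the dienophile. The forecaster expected that joining C7 to C9 and C6 to C1 would be the best match. It thought that a weak contact of the amide group with the diene would lower the endo transition state slightly. The forecaster judged that the regiochemical preference would be somewhat larger than the endo preference. The forecaster expected that the barriers would rise from the endo para path to the exo para path to the endo meta path to the exo meta path.

For the heights of these barriers, energies are given in electronic energy at ωB97M-V/def2-TZVP//B3LYP-D3(BJ)/def2-SVP in the gas phase, unless something else is named, and a barrier is counted from the separated molecules. The blind forecast that the barriers would rise in the order the endo para path, the exo para path, the endo meta path and the exo meta path stays open: the calculation does not settle it: in rising order of the barrier in electronic energy above the separated molecules at ωB97M-V/def2-TZVP//B3LYP-D3(BJ)/def2-SVP in the gas phase: the endo para path, 16.9 kcal/mol, and the endo meta path, 17.1 kcal/mol, and the exo para path, 17.3 kcal/mol, and the exo meta path, 17.8 kcal/mol, about the same.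

Of the endo pair, the barrier in electronic energy above the separated molecules at ωB97M-V/def2-TZVP//B3LYP-D3(BJ)/def2-SVP in the gas phase of the endo para path and that of the endo meta path lie 0.2 kcal/mol apart, which counts as about the same. The endo para path and the endo meta path lie too close to name a winner. Across all four, the calculation has a range of 0.9 kcal/mol between the lowest and the highest value of the barrier in electronic energy above the separated molecules at ωB97M-V/def2-TZVP//B3LYP-D3(BJ)/def2-SVP in the gas phase in the series.

The transition states can be read through the two forming bonds. Bond orders are Wiberg bond orders in the IAO basis, at B3LYP-D3(BJ)/def2-SVP. The transition state is early in all four paths.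

For the meta pairing the bonds to watch are C6-C9 and C7-C1. C6-C9 stands at 42% of its change in bond order at the transition state of the endo meta path, and C7-C1 stands at 29% of its change in bond order. Turning to exo, C6-C9 stands at 42% of its change in bond order at the transition state of the exo meta path, and C7-C1 stands at 29% of its change in bond order. Taking the two bonds as a pair, the two forming bonds have made 36% of their change in bond order on average at the transition state of the endo meta path, with a synchronicity of 0.81 at the transition state of the endo meta path. Beside that stands the exo case: the two forming bonds have made 35% of their change in bond order on average at the transition state of the exo meta path, with a synchronicity of 0.82 at the transition state of the exo meta path.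

The para pairing has C6-C1 and C7-C9 to watch. C6-C1 stands at 27% of its change in bond order at the transition state of the endo para path, and C7-C9 stands at 41% of its change in bond order. Turning to exo again, C6-C1 stands at 27% of its change in bond order at the transition state of the exo para path, and C7-C9 stands at 43% of its change in bond order. As a pair, the two forming bonds have made 34% of their change in bond order on average at the transition state of the endo para path, with a synchronicity of 0.78 at the transition state of the endo para path. The exo counterpart reads alongside: the two forming bonds have made 35% of their change in bond order on average at the transition state of the exo para path, with a synchronicity of 0.78 at the transition state of the exo para path.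

Beyond the saddle points lie the products. In rising order of the reaction energy in electronic energy between the separate, relaxed molecules of the two sides at ωB97M-V/def2-TZVP//B3LYP-D3(BJ)/def2-SVP in the gas phase: the endo para path, -47.7 kcal/mol, and the exo para path, -47.7 kcal/mol, and the endo meta path, -47.6 kcal/mol, and the exo meta path, -47.6 kcal/mol, about the same.

A second set of barriers comes with the optimised geometries, opening with a barrier of 10.0 kcal/mol in electronic energy above the separated molecules at B3LYP-D3(BJ)/def2-SVP in the gas phase on the endo meta path. Alongside it stands a barrier of 11.1 kcal/mol in electronic energy above the separated molecules at B3LYP-D3(BJ)/def2-SVP in the gas phase on the exo meta path. Then there is a barrier of 9.1 kcal/mol in electronic energy above the separated molecules at B3LYP-D3(BJ)/def2-SVP in the gas phase on the endo para path. The set closes with a barrier of 10.7 kcal/mol in electronic energy above the separated molecules at B3LYP-D3(BJ)/def2-SVP in the gas phase on the exo para path.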